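`OC1([CH2:6][C:5]#[N:1])CC1`

Three atoms make up the ring in which everything happens here: the methylene carbon C6, the nitrile carbon C5 and the nitrile nitrogen N1. In the starting material `OC1([CH2:6][C:5]#[N:1])CC1` the methylene C6 hangs on a cyclopropane carbon that also carries a hydroxyl group, and C6 is bonded to the carbon end of the cyano group. In the product `OC1([CH2:6][N+:1]#[C-:5])CC1` the same methylene is bonded to the nitrogen end, the nitrogen is drawn with a positive formal charge and the terminal carbon with a negative one. The cyclopropane ring and the hydroxyl group are drawn the same on both sides of the arrow.

The bookkeeping is short. C6-C5 breaks. C6-N1 forms. The triple bond between C5 and N1 is drawn as a triple bond in both structures, so the two-atom unit is handed over whole, and C6 changes the end it holds. While both contacts to C6 exist, C6, C5 and N1 close a triangle.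

A chemist who wants to know whether this nitrile can turn into its isonitrile has a few plain questions. How high is the top of the path? Where along the exchange of bonds does that top lie? How do the two distances from C6 stand at a point on the way up, and how do they stand at the end of the exchange? Is the energy at that end back near the starting value?

Two conventions come before the numbers. On the energies, the level is B3LYP-D3(BJ)/def2-SVP in the gas phase and the energies are given in electronic energy, unless something else is named; a barrier is counted from the minimum at the reactant end of the path. On the bonds, bond orders are Wiberg bond orders in the IAO basis.

Now walk the path from the nitrile end, watching the two distances from C6 and the energy beside them. For a point on the way up, the calculation gives that at 24% of the stretch of the path in which the bonds change the energy at B3LYP-D3(BJ)/def2-SVP is 53.7 kcal/mol, with C6-N1 at 2.09 Å (bond order 0.19), C6-C5 at 1.67 Å (0.78).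

Next comes the top itself. How much does it cost to hold the cyano unit in the triangle? This level of theory gives a 60.5 kcal/mol barrier in electronic energy above the minimum at the reactant end of the path at B3LYP-D3(BJ)/def2-SVP in the gas phase, and a single-point energy on the same geometries gives a 55.9 kcal/mol barrier in electronic energy above the minimum at the reactant end of the path at ωB97M-V/def2-TZVP//B3LYP-D3(BJ)/def2-SVP in the gas phase. As for the place of that top, the calculation finds that the transition state comes at 47% of the stretch of the path in which the bonds change.

Do the two bonds reach the midpoint of their change at the same place? By the computed bond orders, C6-C5 reaches half of its change at 42% of that stretch, and C6-N1 reaches half of its change at 54% of that stretch.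

Beyond the top the thing to look at is the nitrogen end. Has the methylene carbon settled on N1, what remains of its old contact to C5, and where has the energy arrived? Close to the isonitrile end, the calculation gives that at 98% of the stretch of the path in which the bonds change the energy at B3LYP-D3(BJ)/def2-SVP is 36.8 kcal/mol, with C6-N1 at 1.50 Å (bond order 0.91), C6-C5 at 2.30 Å (0.06).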